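A: The forecaster had the two drawn structures, `CC(N[CH:8]([OH:7])[CH3:5])[C:3](C)=[O:1]` and `CC(N[CH:8]=[O:7])[C:3](C)([OH:1])[CH3:5]`, the list of bonds that change, and the method. It had no geometry, no energy and no bond order.

B: What can anyone read off the drawing?

A: C8 bears a hydroxyl group, a methyl group and the nitrogen. The methyl carbon C5 leaves C8, which means C8-C5 breaks, and C5-C3 forms at the ketone carbon. The hydroxyl hydrogen changes oxygens: O7-H7 breaks and O1-H7 forms. The reacting atoms form a ring of six atoms at the saddle point.

B: And how did the forecaster get from there to a barrier?

A: The forecaster reasoned that a methyl group would be a poor thing to hand from one carbon to another. It pictured a flattened methyl group bridging the two carbons through long, weak partial bonds, and it expected this to cost a great deal of energy. The nitrogen lone pair and the accompanying proton transfer were thought to trim the cost only somewhat.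

B: What of the position of the saddle point?

A: The forecaster thought that the release of energy on making the amide carbonyl group should pull the saddle point somewhat toward the reactant. It still expected the methyl carbon to stand about evenly between the two carbons. The guess was therefore a central transition state, with a stretched C8-C5 distance.

B: And the proton?

A: The forecaster judged the exchange of hydrogen between the oxygens to be the easier event. It expected H7 to be already close to O1 at the saddle point.

B: Then the geometry. Where is the methyl carbon?

A: The optimised saddle point has C8-C5 measuring 2.21 Å at the transition state, next to C5-C3 measuring 2.21 Å. The forecast of 2.15 Å for C8-C5 came out 0.06 Å too short, which counts as a hit.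

B: How close is the hydrogen to its new oxygen?

A: The same structure shows O1-H7 measuring 1.32 Å and O7-H7 measuring 1.10 Å. For that distance, the forecast of 1.15 Å for O1-H7 came out 0.17 Å too short.

B: How far have the bonds themselves come?

A: A convention is needed here: charges are IAO charges and bond orders are Wiberg bond orders in the IAO basis. By that count, C8-C5 stands at 62% of its change in bond order at the transition state, and O1-H7 stands at 35% of its change in bond order. Over the whole set, the four forming and breaking bonds have made 43% of their change in bond order on average. As to where the saddle point lies, the blind forecast that the transition state would be central holds: the saddle point is central.

B: That leaves the energy. Counted how?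

A: What follows is electronic energy at B3LYP-D3(BJ)/def2-SVP in the gas phase wherever nothing else is named, with each barrier counted from the minimum at the reactant end of the path. The calculation gives a barrier in electronic energy above the minimum at the reactant end of the path at B3LYP-D3(BJ)/def2-SVP in the gas phase that comes to 59.7 kcal/mol. Against this number, the blind forecast of 64.0 kcal/mol for the barrier in electronic energy above the minimum at the reactant end of the path at B3LYP-D3(BJ)/def2-SVP in the gas phase came out 4.3 kcal/mol too high.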